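`N[CH:3]([CH:9]=[O:6])[C:4](=O)O`

C4-O6 has to be made and C3-C4 has to be broken in the step `N[CH:3]([CH:9]=[O:6])[C:4](=O)O>>N/[CH:3]=[CH:9]/[O:6][C:4](=O)O`. By its class are meant the steps of two public data sets, computed anew, that share its pattern of bonds formed, broken and changed in order between the same elements. The reactant, `N[CH:3]([CH:9]=[O:6])[C:4](=O)O`, is an open-chain amino acid with three carbons in its backbone and no ring. Its middle carbon, C3, bears the amino group, one hydrogen, the carboxyl group through C4 and the formyl group through C9, and it is a stereocentre drawn without a configuration. C4 carries a carbonyl oxygen and a hydroxyl group; neither of these two oxygens is among the reacting atoms. C9 carries one hydrogen and is doubly bonded to O6, the aldehyde oxygen, which stands two bonds from C3 along the chain. The step takes the carboxyl carbon C4 off C3 and places it on O6, so the carbon chain is cut and C4 ends up joined to the rest of the molecule through oxygen alone. No bond to hydrogen changes, and the amino group stays on C3 throughout. C3-C9 rises to a double bond and C9-O6 drops to a single bond. At the saddle point the reacting atoms C3, C4, O6 and C9 form a ring of four atoms. What is new in the product, `N/[CH:3]=[CH:9]/[O:6][C:4](=O)O`, is the double bond between C3 and C9, with the amino group and O6 drawn trans across it, and the carbonate unit at C4, which now bears O6 beside its carbonyl oxygen and hydroxyl group. Barriers from the minimum at the reactant end of the path, in electronic energy, in the gas phase, on geometries optimised at B3LYP-D3(BJ)/def2-SVP. 64.7 kcal/mol at M06-2X/def2-TZVP, 64.5 kcal/mol at ωB97M-V/def2-TZVP: this step's barrier moves by -0.2 kcal/mol between the two. In its class, 241 steps computed alike, the same change comes to -0.4 kcal/mol in the median and to between -1.3 kcal/mol and +0.7 kcal/mol in eight of ten: this step lies inside that span. Between M06-2X/def2-TZVP and ωB97M-V/def2-TZVP the class's median move is small, -0.4 kcal/mol: on a next step of this class computed alike it is the allowance that counts: 1.1 kcal/mol around the barrier at M06-2X/def2-TZVP with the median added, as in eight of ten or more of these steps. On this step itself 64.7 kcal/mol with the median added gives 64.3 kcal/mol, 0.2 kcal/mol from the 64.5 kcal/mol at ωB97M-V/def2-TZVP: within that allowance; taken as it is, the barrier at M06-2X/def2-TZVP misses that at ωB97M-V/def2-TZVP by 0.2 kcal/mol; this step is itself among the 241 steps counted.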